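How high is the barrier in the step `C/[N:3]=[N+:2](\C)[N-:9]c1cc(F)cc(F)c1.[CH:8]#[CH:5]>>C[N:3]1[N:2](C)[N:9](c2cc(F)cc(F)c2)[CH:5]=[CH:8]1`, and what does its transition state look like?

The forecaster thought at once about what kind of step this should be. As drawn, from left to right, this step is a 1,3-dipolar cycloaddition of an azimine to an alkyne. Partner A is `C/[N:3]=[N+:2](\C)[N-:9]c1cc(F)cc(F)c1`, which bears N2, N3 and N9, and partner B is `[CH:8]#[CH:5]`, which bears C5 and C8.

Let us read the drawing before going on. N2 stands in the middle of the nitrogen chain, carries a methyl group and has the positive formal charge. N3 also carries a methyl group and is drawn with a double bond to N2. N9 has the negative formal charge and carries the difluorophenyl ring. Each of C5 and C8 carries one hydrogen, and the two are joined by a triple bond. N3-C8 and N9-C5 form, so a five-membered ring closes. The product is drawn with a double bond between C5 and C8 and with single bonds from N2 to N3 and to N9.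

Now follow the forecaster's reasoning. The forecaster reasoned that partner A should be electron rich, so that its highest filled orbital would interact mainly with the empty orbital of partner B. The forecaster expected the bare alkyne to hold the barrier up and the high-energy dipole to bring it down, which should leave a value in between. The forecaster argued that the methyl group on N3 would keep lone-pair density localised there and make that end strongly nucleophilic. It thought that the difluorophenyl ring on N9 would pull charge away from that nitrogen. The forecaster inferred that N3-C8 should be the shorter forming bond at the transition state and N9-C5 the longer. It expected the identical alkyne carbons to keep the difference between them small. The forecaster reasoned that a strong release of energy would pull one way and the unactivated alkyne the other, and that the transition state should be central.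

Now let us open the calculation and take one question at a time. Is there an intermediate on the way? The path runs in one stage, and the saddle point carries a single imaginary frequency of 440i cm-1.

Energies come next, and they need a convention. The level is ωB97M-V/def2-TZVP//B3LYP-D3(BJ)/def2-SVP in the gas phase and the energies are given in electronic energy, unless something else is named; a barrier is counted from the complex of the two partners. Overall the step comes with a -47.5 kcal/mol reaction energy in electronic energy between the minima at the two ends of the path at ωB97M-V/def2-TZVP//B3LYP-D3(BJ)/def2-SVP in the gas phase.

What does it cost to reach the saddle point? Each partner has to change shape. The electronic distortion energy of partner A at B3LYP-D3(BJ)/def2-SVP in the gas phase, 15.0 kcal/mol, is larger than that of partner B, 9.1 kcal/mol. The two distorted partners then meet with an electronic interaction energy of -11.6 kcal/mol between the two distorted partners at the transition state at B3LYP-D3(BJ)/def2-SVP in the gas phase. The 15.0 kcal/mol of electronic energy to distort partner A, the 9.1 kcal/mol of electronic energy to distort partner B and the electronic interaction energy of -11.6 kcal/mol between them add up to the barrier of 12.5 kcal/mol in electronic energy above the separated molecules at B3LYP-D3(BJ)/def2-SVP in the gas phase.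

The height that concerns us comes next, and here the calculation gives a barrier of 19.6 kcal/mol in electronic energy above the complex of the two partners at ωB97M-V/def2-TZVP//B3LYP-D3(BJ)/def2-SVP in the gas phase. The blind forecast of 16.0 kcal/mol for the barrier in electronic energy above the complex of the two partners at ωB97M-V/def2-TZVP//B3LYP-D3(BJ)/def2-SVP in the gas phase lies 3.6 kcal/mol under the calculated value.

Now for the geometry, one forming bond at a time. The optimised structures have an N3-C8 distance of 1.40 Å at the product end of the path and an N3-C8 distance of 2.04 Å at the transition state. The forecast of 2.20 Å for N3-C8 is 0.16 Å longer than the calculated value.

Across the ring, the same two points of the path give an N9-C5 distance of 1.44 Å at the product end of the path and an N9-C5 distance of 2.25 Å at the transition state. The forecast of 2.38 Å for N9-C5 is 0.13 Å longer than the calculated value and counts as a hit.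

The motion across the saddle point involves both forming bonds. Of the stretching of the two forming bonds in the imaginary mode, N3-C8 makes up 56%, and of the stretching of the two forming bonds in the imaginary mode, N9-C5 makes up 44%.

How far have the bonds come at the saddle point? Bond orders are Wiberg bond orders in the IAO basis and charges are IAO charges, at B3LYP-D3(BJ)/def2-SVP. The two forming bonds stand at N3-C8 with a bond order of 0.39 at the transition state and N9-C5 with a bond order of 0.29. The bonds of the starting framework stand at N3-N2 with a bond order of 1.29, N2-N9 with a bond order of 1.27 and C8-C5 with a bond order of 2.53. In terms of change, N3-C8 has made 34% of its change in bond order, and N9-C5 has made 28% of its change in bond order. The two forming bonds have made 31% of their change in bond order on average, with a synchronicity of 0.90 at the transition state. The blind forecast that the transition state would be central does not hold: the saddle point is early.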